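`C/[N+:4]([O-:2])=[CH:1]/c1ccccc1Cl.FC(F)(F)OC[C:6]#[CH:8]`

C1-C6 and O2-C8 are the two bonds that have to form in `C/[N+:4]([O-:2])=[CH:1]/c1ccccc1Cl.FC(F)(F)OC[C:6]#[CH:8]>>C[N:4]1[O:2][CH:8]=[C:6](COC(F)(F)F)[C@H:1]1c1ccccc1Cl`. As drawn, no bond breaks. C1-N4 drops to a single bond, and C6-C8 drops to a double bond.

As drawn, from left to right, this step is a 1,3-dipolar cycloaddition of a nitrone to an alkyne.

The nitrone brings C1, N4 and O2 to the new ring. C1 carries the chlorophenyl ring and one hydrogen, N4 carries the methyl group and a formal positive charge, and O2 carries a formal negative charge. The alkyne brings C6 and C8. C6 carries the side chain that ends in the trifluoromethoxy group, and C8 carries one hydrogen. In the product, C6 is bonded to C1 and C8 is bonded to O2.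

At the saddle point of this step, the reacting atoms form a ring of five atoms. That saddle point and the minima on both sides were optimised at B3LYP-D3(BJ)/def2-SVP, and every other level here is a single point on those geometries. What does a change of level do to the barrier of this one saddle point? And how high is the barrier at each level?

The level is B3LYP-D3(BJ)/def2-SVP in the gas phase, the energies are given in electronic energy and a barrier is counted from the separated molecules, unless something else is named. Three other levels stand beside that one, and their names suggest an order: the level that shares the family name of the geometry's own comes ahead, then the two with other names.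

What does the first of them do to the barrier? In the calculation, with B3LYP-D3(BJ)/def2-SVP as the reference, B3LYP/6-31G(d)//B3LYP-D3(BJ)/def2-SVP gives a barrier, counted from the separated molecules, that is 11.9 kcal/mol higher, in electronic energy in the gas phase. What of the second name? Computed the same way, with B3LYP-D3(BJ)/def2-SVP as the reference, PBE0-D3(BJ)/def2-TZVP//B3LYP-D3(BJ)/def2-SVP gives a barrier, counted from the separated molecules, that is 5.1 kcal/mol higher, in electronic energy in the gas phase. And the third? Last, by the calculation, with B3LYP-D3(BJ)/def2-SVP as the reference, ωB97M-V/def2-TZVP//B3LYP-D3(BJ)/def2-SVP gives a barrier, counted from the separated molecules, that is 5.3 kcal/mol higher, in electronic energy in the gas phase.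

With the shifts settled, the barriers themselves can be taken one at a time, in the same order. The reference point is a barrier that comes to 6.9 kcal/mol in electronic energy above the separated molecules at B3LYP-D3(BJ)/def2-SVP in the gas phase. The calculation then arrives at a barrier that comes to 18.8 kcal/mol in electronic energy above the separated molecules at B3LYP/6-31G(d)//B3LYP-D3(BJ)/def2-SVP in the gas phase. Next comes a barrier that comes to 12.0 kcal/mol in electronic energy above the separated molecules at PBE0-D3(BJ)/def2-TZVP//B3LYP-D3(BJ)/def2-SVP in the gas phase. The list closes with a barrier that comes to 12.2 kcal/mol in electronic energy above the separated molecules at ωB97M-V/def2-TZVP//B3LYP-D3(BJ)/def2-SVP in the gas phase.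

One question remains, and it concerns the two ends of the step: what energy lies between the starting pair and the product at each level? The reference point here is a reaction energy of -50.0 kcal/mol in electronic energy between the separate, relaxed molecules of the two sides at B3LYP-D3(BJ)/def2-SVP in the gas phase. The calculation then has a reaction energy of -40.5 kcal/mol in electronic energy between the separate, relaxed molecules of the two sides at B3LYP/6-31G(d)//B3LYP-D3(BJ)/def2-SVP in the gas phase. Next stands a reaction energy of -49.6 kcal/mol in electronic energy between the separate, relaxed molecules of the two sides at PBE0-D3(BJ)/def2-TZVP//B3LYP-D3(BJ)/def2-SVP in the gas phase. The last entry is a reaction energy of -50.7 kcal/mol in electronic energy between the separate, relaxed molecules of the two sides at ωB97M-V/def2-TZVP//B3LYP-D3(BJ)/def2-SVP in the gas phase.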